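Student: In the step `C[CH2:2][NH:8][CH:6](O)[OH:3]>>[H]/[N:8]=[CH:6]/O.C[CH2:2][OH:3]`, which bonds change, and how high is the barrier?

Tutor: Read the drawn structures before anything else. The reactant `C[CH2:2][NH:8][CH:6](O)[OH:3]` has a carbon, C6, that carries two hydroxyl groups, one hydrogen and the nitrogen N8. One of those hydroxyl oxygens is O3. N8 carries one hydrogen and an ethyl group, and the methylene carbon of that ethyl group is C2, with a methyl group next to it. The products are `[H]/[N:8]=[CH:6]/O` and `C[CH2:2][OH:3]`. Set the two sides next to each other. C2-N8 breaks and C6-O3 breaks. C2-O3 forms. C6-N8 rises to a double bond. O3 keeps its hydrogen and N8 keeps its own, so no hydrogen changes place. The four reacting atoms C2, N8, C6 and O3 close a ring of four at the saddle point.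

What would somebody say who had only these drawings? The forecaster reasoned that a saturated carbon would have to be bound to the departing nitrogen and to the arriving oxygen from the same side. It reasoned that a tetrahedral carbon should resist such an arrangement strongly. The forecaster judged that the methyl group, the second hydroxyl group and the lone pair on nitrogen would give limited help, and that no acid or base would be there to move protons. A very high barrier was therefore expected. The forecaster thought that both bonds at the ethyl carbon should be long at the saddle point, since that carbon would share one electron pair with two heteroatoms. It expected the bond to nitrogen to be the shorter of the two in absolute length. The forecaster also argued that the bond to nitrogen would weaken before the bond to oxygen had gained strength, and that the cleavage at the hemiaminal carbon would push electron density toward nitrogen. The bond to nitrogen was expected to stand further in its change than the bond to oxygen.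

Now the geometry of the saddle point. The calculation gives lengths of 2.06 Å for C2-O3 and 2.42 Å for C2-N8 and 1.56 Å for C6-O3 at the transition state. On the forming bond: the forecast of 2.05 Å for C2-O3 was 0.01 Å too short, which counts as a hit. On the breaking bond at the same carbon: the forecast of 2.00 Å for C2-N8 was 0.42 Å too short.

Lengths alone do not tell how much bonding is left. A word on terms: by bond order is meant the Wiberg bond order in the IAO basis, by charge the IAO charge, at B3LYP-D3(BJ)/def2-SVP on the data set's geometries. On the two bonds at the ethyl carbon: C2-O3 stands at 39% of its change in bond order at the transition state, and C2-N8 stands at 60% of its change in bond order. On how these two compare: the blind forecast that C2-N8 would be further along than C2-O3 at the transition state holds: C2-N8 is further along than C2-O3 at the transition state. The other breaking bond is C6-O3. There C6-O3 stands at 25% of its change in bond order at the transition state, and at the transition state, C6-O3 is less advanced than C2-N8. The bond between C6 and N8 shows a bond order of 1.28 for C6-N8 at the transition state. Over the whole ring, on average the three forming and breaking bonds stand at 41% of their change in bond order, and this is a central transition state.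

Only now the energies. For these, what follows is electronic energy at B3LYP-D3/TZVP in the gas phase wherever nothing else is named, with each barrier counted from the reactant as the data set optimised it on its own. Bond orders and charges are ours, at B3LYP-D3(BJ)/def2-SVP on the geometries of the RGD1 data set; the energies are that set's own, at B3LYP-D3/TZVP; the set assigned the saddle point to this reaction with a trained classifier, and it reports no path followed from it at a DFT level. For the forward step the calculation gives a barrier in electronic energy at B3LYP-D3/TZVP in the gas phase (above the reactant as the data set optimised it on its own) that comes to 82.0 kcal/mol. On that height: the blind forecast of 60.0 kcal/mol for the barrier in electronic energy at B3LYP-D3/TZVP in the gas phase (above the reactant as the data set optimised it on its own) was 22.0 kcal/mol too low. Between the two sides the calculation gives a reaction energy in electronic energy at B3LYP-D3/TZVP in the gas phase (between the molecules of the two sides, each as the data set optimised it on its own) that comes to 13.7 kcal/mol. For the way back it gives a 68.4 kcal/mol reverse barrier in electronic energy at B3LYP-D3/TZVP in the gas phase (above the separate products, each as the data set optimised it on its own).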